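`CO[B:7](OC)[C:1](C)(C)[C:3](CC#N)=[O:8]>>CO[B:7](OC)[O:8][C:3](CC#N)=[C:1](C)C`

`CC[C:3](=[O:8])[C:1](C)(C)[B:7](OC)OC>>CC[C:3]([O:8][B:7](OC)OC)=[C:1](C)C`

The two reactions drawn here belong to one class: read from left to right, each is a 1,3-shift of boron from carbon to oxygen in an alpha-boryl ketone.

The cyanomethyl member and the ethyl member share one reacting core. B7 carries two methoxy groups and is bonded to C1; C1 also carries two methyl groups and is bonded to C3, the carbonyl carbon, whose oxygen is O8. Each reactant is a ketone with the boron on its alpha carbon. In both reactions the B7-O8 bond forms and the B7-C1 bond breaks, while C1-C3 rises to a double bond and C3-O8 drops to a single bond. The methoxy groups on B7 and the methyl groups on C1 stay as drawn.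

The one group that is changed sits directly on C3, an atom whose bonds to C1 and O8 change in the drawing and which is the neighbour of both atoms that exchange the boron. In the cyanomethyl member this group is a methylene carbon bearing a cyano group; in the ethyl member it is a methylene carbon bearing a methyl group. The cyano group and that methyl group each stand one atom away from C3. Each product is an alkene: C1 carries the two methyl groups, C3 carries O8 and the varied group, and O8 links C3 to B7, which now bears three oxygen atoms.

Each structure is the one optimised in the gas phase, with the solvent model added by a single-point calculation; gaps of 1.0 kcal/mol or less are left uncalled; electronic energy and the level B3LYP-D3(BJ)/def2-SVP apply to every barrier here; for either member a barrier is the height above the reactant at its lowest located minimum.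

In the gas phase one finds a barrier of 29.1 kcal/mol for the cyanomethyl member and of 26.5 kcal/mol for the ethyl member: the two lie 2.6 kcal/mol apart, and the ethyl member has the lower barrier.

In a conductor-like polarizable continuum model of toluene the calculation gives 28.9 kcal/mol for the cyanomethyl member and 26.4 kcal/mol for the ethyl member; between the two lies a gap of 2.5 kcal/mol, the ethyl member being the lower.

The barriers move by -0.2 kcal/mol for the cyanomethyl member and by -0.1 kcal/mol for the ethyl member between the gas phase and the conductor-like model of toluene; with its sign, as the ethyl member's barrier less the cyanomethyl member's, the gap reads -2.6 kcal/mol and then -2.5 kcal/mol: a move of 0.1 kcal/mol.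

For the 30 pairs counted in this class, which 35 reactions make up, the median size of a barrier's move is 0.5 kcal/mol, that of a gap's move 0.3 kcal/mol; 0.8 kcal/mol or less is the move of eight gaps in ten; where the gap is called in the gas phase, in 23 pairs, the order holds in the conductor-like model of toluene in 22, turns in none and is too close to call in 1; this pair is among those counted.

Turning to a further pair of the class, what the gap is in the gas phase serves as the estimate in the conductor-like model of toluene, and eight of ten stay within 0.8 kcal/mol of that; a barrier by itself moves by 0.5 kcal/mol in the median, more than a gap (0.3 kcal/mol) but less than twice as far; how true the continuum model is lies outside these numbers.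

Worked on this pair: a move of 0.1 kcal/mol, within the allowance of 0.8 kcal/mol; the order of the two holds, with the ethyl member the lower in the gas phase as in the conductor-like model of toluene.

How often such an estimate holds was counted on some computed cases of the class; for further cases it may hold less often.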